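Let us put the step on the board: `FC(F)[C:8]#[N+:5][S-:4].c1coc([C:2]2=[CH:7]CCC2)n1>>FC(F)[C:8]1=[N:5][S:4][C@H:7]2CCC[C@@:2]12c1ncco1`. On the left stands a chain of three atoms, C8, N5 and S4. C8 carries a difluoromethyl group, N5 is drawn with a formal plus charge, and S4 sits at the end of the chain with a formal minus charge. C8 and N5 are joined by a triple bond as drawn. The second molecule is a five-membered carbon ring with one double bond. That double bond joins C2 and C7. C2 carries another ring, which holds an oxygen and a nitrogen and is attached through the carbon between those two atoms. C7 carries one hydrogen.

The step drawn here, read from left to right, is a 1,3-dipolar cycloaddition of a nitrile sulfide to an alkene.

Now we read the right-hand side. C8 is bonded to C2 and S4 is bonded to C7, so two bonds form: C8-C2 and S4-C7. C8-N5 is drawn there as a double bond, and C2-C7 drops to a single bond. The formal charges are gone from the drawing. C2 now has four carbon neighbours, and C7 has sulfur as a neighbour. The drawn product holds a new five-membered ring that shares an edge with the old carbon ring.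

That leaves three things open. Where on the path does the transition state lie? How high is it? And do the two new bonds change together, or one after the other?

We fix our terms as we set out. What follows is electronic energy at B3LYP-D3(BJ)/def2-SVP in the gas phase wherever nothing else is named, with each barrier counted from the complex of the two partners. Bond orders are Wiberg bond orders in the IAO basis.

We start with the question of place. The transition state comes at 36% of the stretch of the path in which the bonds change. At that saddle point we look at both new contacts and at the energy. 36% into the stretch of the path in which the bonds change, the electronic energy at B3LYP-D3(BJ)/def2-SVP in the gas phase stands at 11.5 kcal/mol above the complex of the two partners; C8-C2 is 2.26 Å long (bond order 0.26), S4-C7 is 2.68 Å long (0.29).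

Let us write the height of that saddle point as a barrier. The climb comes out as a barrier of 11.5 kcal/mol in electronic energy above the complex of the two partners at B3LYP-D3(BJ)/def2-SVP in the gas phase. Right beside it we set a barrier of 13.0 kcal/mol in electronic energy above the complex of the two partners at ωB97M-V/def2-TZVP//B3LYP-D3(BJ)/def2-SVP in the gas phase.

How far have the bond changes come at this place on the path? Judged by how far the bond changes have come, the transition state is early. Which of the two new bonds has come further there? S4-C7 and C8-C2 are about equally far along at the transition state.

Now we take in the whole stretch, and the midpoint of each change. Along the path the bonds change in one stage. C8-C2 reaches half of its change at 51% of the stretch of the path in which the bonds change, and S4-C7 reaches half of its change at 51% of that stretch.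

Then we go on along the path, to a place where we read the same two distances and bond orders again, with the energy beside them. 97% into the stretch of the path in which the bonds change, the electronic energy at B3LYP-D3(BJ)/def2-SVP in the gas phase stands at 23.0 kcal/mol below the complex of the two partners; C8-C2 is 1.60 Å long (bond order 0.90), S4-C7 is 2.12 Å long (0.87). At 97% of that stretch the path is not yet at its end: the energy there lies 11.0 kcal/mol above the minimum at the product end of the path. For the step as a whole, the calculation gives a reaction energy in electronic energy between the minima at the two ends of the path at B3LYP-D3(BJ)/def2-SVP in the gas phase that comes to -34.0 kcal/mol. For steps of this kind the more reliable ωB97M-V/def2-TZVP puts the reaction energy about 10 kcal/mol lower than B3LYP-D3(BJ)/def2-SVP does, which would make it about -44 kcal/mol for this step.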